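`CC[C:1](C)=[N+:9]=[N-:2].C[Se][CH:6]=[CH2:5]`

Note to self: read the groups off the drawing before anything else. C1, the carbon of the diazo compound that carries the nitrogen chain, bears a methyl and an ethyl group and has no hydrogen. Its neighbour N9 is drawn with the formal plus charge. N2, at the end of the chain, is drawn with the formal minus charge and has nothing else on it. In the alkene, C6 bears one hydrogen and a selenium atom, and that selenium carries a methyl group. C5, the other alkene carbon, is a bare methylene end with two hydrogens. So the two ends of the alkene differ: selenium on one, hydrogens on the other.

The whole step as drawn: `CC[C:1](C)=[N+:9]=[N-:2].C[Se][CH:6]=[CH2:5]>>CC[C@@:1]1(C)[N:9]=[N:2][CH2:5][C@H:6]1[Se]C`.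

The step drawn here, read from left to right, is a 1,3-dipolar cycloaddition of a diazo compound to an alkene.

Now the account, label by label across the arrow. Two bonds form: C1-C6 and N2-C5. So the new bonds reach the two alkene carbons from the two ends of the three-atom chain C1, N9, N2: the carbon with the methyl and ethyl groups goes to the carbon with the selenium, and the bare nitrogen end goes to the methylene end. C1-N9 drops to a single bond. C6-C5 drops to a single bond. N9-N2 is drawn as a double bond on both sides of the arrow. The formal charges on N9 and N2 are absent from the product as drawn.

The product is `CC[C@@:1]1(C)[N:9]=[N:2][CH2:5][C@H:6]1[Se]C`, a five-membered ring running C1, N9, N2, C5, C6 and back to C1, with the nitrogen-nitrogen double bond inside it. C1 now carries the methyl group, the ethyl group, N9 and C6, and it is drawn as a stereocentre. C6 carries its hydrogen, the selenium with its methyl, C1 and C5, and it is drawn as a stereocentre too. C5 keeps its two hydrogens and stands in the ring between N2 and C6. C1 and C6 are ring neighbours, so the methyl, ethyl and selenium groups end up on adjacent ring carbons. No hydrogen moves, and the product holds every atom of both reactants.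

At the saddle point the reacting atoms C1, N9, N2, C5 and C6 form a ring of five atoms.

A bond's progress is the share made of its change in Wiberg bond order from end to end of the path; the energies, electronic, in the gas phase, at B3LYP-D3(BJ)/def2-SVP, count from the complex of the two partners. This step's barrier is 14.4 kcal/mol and its reaction energy -28.7 kcal/mol. The saddle point in numbers: C1-C6 2.29 Å (bond order 0.34) and N2-C5 2.21 Å (bond order 0.33). 34%: so far, on the mean, the two forming bonds have come at the saddle point; over 657 steps of the class, computed alike, the median is 34%, and the middle eight tenths run from 27% to 39%: this step lies inside that span. Of these steps the half with a reaction energy of -23.3 kcal/mol or under has its saddle points at a median of 32%, the other half at 37%: in this class the bonds have come less far at the saddle points of the more downhill steps; this step is of the more downhill half. Three classes computed alike, in the order of their median reaction energies, each with that median and with the median of how far the bonds have come at its saddle points: a 1,3-dipolar cycloaddition of a nitrile oxide to an alkene, 1,461 steps: -34.6 kcal/mol, 26%; this step's class, 657 steps: -23.3 kcal/mol, 34%; a retro-hetero-Diels-Alder loss of carbon dioxide from a 3,6-dihydro-2-pyranone to a diene, 409 steps: -0.4 kcal/mol, 53%. With the geometries unchanged, a better level, ωB97M-V/def2-TZVP, gives this step a reaction energy of -37.4 kcal/mol. At ωB97M-V/def2-TZVP the median reaction energy for this step's class would be about -31 kcal/mol in place of -23.3 kcal/mol. At ωB97M-V/def2-TZVP the median reaction energy for the 1,3-dipolar cycloaddition of a nitrile oxide to an alkene would be about -45 kcal/mol in place of -34.6 kcal/mol.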